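`C[C:5]#[N+:8][O-:9].FC(F)(F)/[N:1]=[CH:4]/c1ccccc1>>C[C:5]1=[N:8][O:9][C@H:4](c2ccccc2)[N:1]1C(F)(F)F`

`C[C:5]#[N+:8][O-:9].N#CC/[N:1]=[CH:4]/c1ccccc1>>C[C:5]1=[N:8][O:9][C@@H:4](c2ccccc2)[N:1]1CC#N`

The two reactions drawn here belong to one class: read from left to right, each is a 1,3-dipolar cycloaddition of a nitrile oxide to an imine.

The trifluoromethyl member and the cyanomethyl member share the same nitrile oxide and the same set of bond changes. In each, the nitrile oxide carries a methyl group on C5, which is triply bonded to N8; N8 bears a formal positive charge and is joined to O9, which bears a formal negative charge. The other partner in each is an imine: N1 is doubly bonded to C4, and C4 carries a hydrogen and a phenyl group. Two new bonds form, C5-N1 and O9-C4, and no bond breaks as drawn. C5-N8 changes from a triple bond to a double bond, and N1-C4 drops to a single bond.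

The one change between the two reactions is the group on N1. In the trifluoromethyl member, N1 bears a carbon with three fluorine atoms; in the cyanomethyl member, N1 bears a methylene carbon that carries a cyano group. In both, this group stands directly on a reacting atom, one that gains a bond as the ring closes, and none of its own bonds changes as drawn. Each product is a neutral five-membered ring running through C5, N8, O9, C4 and N1 and back to C5. The methyl group stays on C5, the phenyl group on C4 and the varied group on N1.

For either member a barrier is the height above the separated molecules; the level B3LYP-D3(BJ)/def2-SVP and the gas phase apply to every barrier here; which barrier is the lower is said only for gaps over 1.0 kcal/mol; both kinds of energy are computed on one set of geometries, optimised at B3LYP-D3(BJ)/def2-SVP, with the harmonic frequencies from there; for the free energies every molecule counts as an ideal gas at 1 atm and 298.15 K; the free energy, unlike the electronic energy, counts that two separate molecules give up free motion to reach one saddle point.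

The barriers in electronic energy are 6.6 kcal/mol for the trifluoromethyl member and 5.4 kcal/mol for the cyanomethyl member: the cyanomethyl member has the lower barrier, by 1.2 kcal/mol.

In free energy the barrier is 19.1 kcal/mol for the trifluoromethyl member and 18.6 kcal/mol for the cyanomethyl member, a gap of 0.5 kcal/mol: too close to call.

The barriers move by +12.5 kcal/mol for the trifluoromethyl member and by +13.2 kcal/mol for the cyanomethyl member between electronic energy and free energy: the gap (the cyanomethyl member's barrier less the trifluoromethyl member's) goes from -1.2 kcal/mol to -0.5 kcal/mol and so moves by 0.7 kcal/mol.

Among 70 counted pairs that 61 reactions of the class form, the same change of the kind of energy moves a barrier by 13.1 kcal/mol in the median and a pair's gap by 0.8 kcal/mol, sizes without sign; eight of ten gaps move by 1.5 kcal/mol or less; of the 59 pairs whose gap is called in electronic energy, the order in free energy is the same in 46, the reverse in none and too close to call in 13; the class's count takes in this pair too.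

Where a further pair of the class comes in, the estimate of the gap in free energy is the gap in electronic energy, to within 1.5 kcal/mol in eight cases of ten; a single barrier is another matter: its median move, 13.1 kcal/mol, is at least twice the gap's, 0.8 kcal/mol; how true the harmonic treatment is lies outside these numbers.

With 0.7 kcal/mol, the move of this pair's gap lies within the allowance of 1.5 kcal/mol; the cyanomethyl member has the lower barrier in electronic energy; in free energy the two are too close to call.

How often such an estimate holds was counted on some computed cases of the class; for further cases it may hold less often.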